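In `COCc1cccc([C:9]#[N+:4][S-:1])c1.Br[C:5]#[CH:7]>>COCc1cccc(-[c:9]2[n:4][s:1][c:5](Br)[cH:7]2)c1`, the carbon C9 of the nitrile sulfide carries a phenyl ring, and that ring bears a methoxymethyl group at the meta position. C9 is triple-bonded to N4, which bears a formal positive charge, and N4 is bonded to S1, which bears a formal negative charge and no further substituent. These three atoms make an open chain, with the aryl group at the carbon end and bare sulfur at the other. The second partner is bromoacetylene: C5 carries the bromine, C7 carries the hydrogen, and a triple bond joins the two. Each alkyne carbon thus has one substituent, so the two ends of the alkyne can be told apart in the product.

The ends of the chain, C9 and S1, are the atoms that meet the alkyne. As drawn, C9 meets C7 and S1 meets C5, and the bonds C9-C7 and S1-C5 form in the same step. The bromine therefore stands on the ring carbon bonded to sulfur, and the hydrogen stands on the ring carbon bonded to C9. The product is an isothiazole, a five-membered ring of three carbons, one nitrogen and one sulfur, and it carries no formal charges. Its ring runs C9, N4, S1, C5, C7 and back to C9. The methoxymethyl group is carried through unchanged on the aryl ring, outside the new ring.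

No structure was relaxed in a solvent: each number there rests on single points at the gas-phase geometries and is set against the gas phase; energies are electronic, at B3LYP-D3(BJ)/def2-SVP, the barrier counted from the complex of the two partners; 0.5 kcal/mol or less counts as about the same. For this step the calculation finds a barrier of 16.3 kcal/mol in the gas phase. With the conductor-like model, acetonitrile lowers the barrier by 0.1 kcal/mol; toluene lowers it by 0.1 kcal/mol: both count as about the same as in the gas phase. With SMD, acetonitrile lowers the barrier by 0.5 kcal/mol; toluene lowers it by 0.2 kcal/mol: both count as about the same as in the gas phase. Which of the two continuum models is used, the conductor-like one or SMD, moves the barrier by no more than 0.5 kcal/mol for either solvent. The charges are IAO charges. The labelled atoms are S1, N4 and C9 of the nitrile sulfide and C5 and C7 of bromoacetylene; C9-C7 and S1-C5 form at them, while C9-N4 and C7-C5, drawn as triple bonds in the partners, stand as ring bonds in the product. At the transition state the labelled atoms bear about as much charge, signs aside, as at the reactant end of the path. In every 100 steps computed alike whose labelled atoms bear about as much charge, signs aside, at the transition state, acetonitrile in the conductor-like model lowers the barrier in 46, raises it in 18 and leaves it about the same in 36: this step belongs to the 36 with about the same barrier; in SMD acetonitrile leaves this step's barrier about the same.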